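The forecaster thought at once of a four-centre exchange over the nitrile. The forecaster pictured one ring of four reacting atoms in which all the changes would take place in a single motion. The forecaster reasoned that an exchange of this kind between two closed-shell partners should be disfavoured by symmetry. It reasoned further that the nearly linear nitrile would have to bend within a small ring. The forecaster judged that the substituents would help only weakly. The methoxy oxygen was thought to be a reasonable nucleophile toward the nitrile carbon, and the vinyl group was mistakenly expected to steady the partial positive charge left on the carbon that gives up oxygen; that carbon is itself vinylic, so the double bond cannot delocalise such a charge. The methyl group on the nitrile carbon was expected to activate it only weakly. The forecaster concluded that the barrier should be very high for an uncatalysed gas-phase step. The forecaster assumed that the overall energy change would be small, and it inferred that the transition state should be central. The breaking carbon-oxygen bond was expected to be stretched beyond its normal length but not severed, and the new carbon-nitrogen bond was expected to be clearly forming.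

The structures themselves set the frame. The reactants are the enol ether `C=[CH:5][O:4]C` and the nitrile `C[C:6]#[N:1]`, and the single product is `C=[CH:5]/[N:1]=[C:6](/C)[O:4]C`. Between reactants and product C5-N1 forms, C6-O4 forms and C5-O4 breaks. The atoms C5, O4, C6 and N1 make up the ring of four atoms at the transition state.

The geometry of that ring comes next: the calculation gives lengths of 1.93 Å for C5-N1 and 1.62 Å for C6-O4 and 1.71 Å for C5-O4 at the transition state. On the two bonds to oxygen, C5-O4 at the transition state, 1.71 Å, is longer than C6-O4, 1.62 Å. A word on definitions is needed here: bond orders are Wiberg bond orders in the IAO basis and charges are IAO charges, at B3LYP-D3(BJ)/def2-SVP on the data set's geometries. On how far each bond has changed: C5-N1 stands at 42% of its change in bond order at the transition state, and C6-O4 stands at 58% of its change in bond order. For the breaking bond, C5-O4 stands at 46% of its change in bond order. Over the set, on average the three forming and breaking bonds stand at 49% of their change in bond order. The calculation also gives a bond order of 2.19 for C6-N1 and a synchronicity of 0.91 at the transition state. The charges around the ring show O4 with a charge of -0.30 e at the transition state and C6 with a charge of 0.26 e.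

The question of height remains, and it needs a convention: barriers are counted from the separate reactants, each as the data set optimised it on its own; unless something else is named they are given in electronic energy, in the gas phase, at B3LYP-D3/TZVP. The RGD1 data set gives the energies, at B3LYP-D3/TZVP; ours, on the set's geometries, are the bond orders and charges, at B3LYP-D3(BJ)/def2-SVP; the set assigned the saddle point to this reaction with a trained classifier, and it reports no path followed from it at a DFT level. The calculation gives a 75.0 kcal/mol barrier in electronic energy at B3LYP-D3/TZVP in the gas phase (above the separate reactants, each as the data set optimised it on its own). For the balance between the two sides it gives a reaction energy of -7.0 kcal/mol in electronic energy at B3LYP-D3/TZVP in the gas phase (between the molecules of the two sides, each as the data set optimised it on its own). For the back reaction it gives a reverse barrier of 82.0 kcal/mol in electronic energy at B3LYP-D3/TZVP in the gas phase (above the product as the data set optimised it on its own).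

The verdicts can now be set out item by item. On the height: the blind forecast of 55.0 kcal/mol for the barrier in electronic energy at B3LYP-D3/TZVP in the gas phase (above the separate reactants, each as the data set optimised it on its own) was 20.0 kcal/mol too low. On the look of the saddle point: the blind forecast that the transition state would be central holds: the transition state is central. On the forming bond to nitrogen: the blind forecast of 2.00 Å for C5-N1 at the transition state was 0.07 Å too long, which counts as a hit. On the breaking bond to oxygen: the forecast of 1.95 Å for C5-O4 was 0.24 Å too long.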